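`FC(F)(F)[C:5](/[CH:6]=[CH:7]\[CH:4]=[CH2:3])=[CH2:9]>>FC(F)(F)[C:5]1=[CH:6][CH:7]=[CH:4][CH2:3][CH2:9]1`

`CC[C:5](/[CH:6]=[CH:7]\[CH:4]=[CH2:3])=[CH2:9]>>CC[C:5]1=[CH:6][CH:7]=[CH:4][CH2:3][CH2:9]1`

Taken from left to right as drawn, the one reaction is a 6 pi electrocyclic ring closure and so is the other.

A single group separates the two reactions: C5 carries a trifluoromethyl group in the trifluoromethyl member and an ethyl group in the ethyl member. The left-hand side of each reaction is an open chain of six carbon atoms, joined in the order C3, C4, C7, C6, C5, C9, with C3 and C9 as its two methylene ends. The right-hand side of each is a six-membered ring built from those same six atoms. The right-hand side has one new bond, C3-C9, which closes the ring, and no bond between two atoms breaks. C3-C4, C6-C7 and C5-C9 each drop to a single bond, and C4-C7 and C5-C6 each rise to a double bond. On both sides of both reactions the changed group is bonded to C5, so it sits directly on an atom whose bonds change: the double bond at C5 runs to C9 on the left-hand side and to C6 on the right-hand side. C5 also stands next to C9, one end of the new bond, and C3, the other end, lies two bonds from C5 through C9.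

Right-hand side less left-hand side, taken between the reactant and the product, each at its lowest located minimum: that is either member's reaction energy; in the solvent model no structure is relaxed again: reactants and products stand as optimised in the gas phase; lower means further towards the negative; at 1.0 kcal/mol or less apart, two reaction energies are too close to call; the reaction energies compared are electronic ones, from the single level B3LYP-D3(BJ)/def2-SVP. The trifluoromethyl member's reaction energy in the gas phase amounts to -23.1 kcal/mol, the ethyl member's to -20.9 kcal/mol; the difference comes to 2.2 kcal/mol, and the lower value belongs to the trifluoromethyl member. Taken in a conductor-like polarizable continuum model of acetonitrile, the reaction energy is -22.7 kcal/mol in the trifluoromethyl member's case and -20.1 kcal/mol in the ethyl member's: a difference of 2.6 kcal/mol, and the trifluoromethyl member lies lower. The ethyl member's reaction energy less the trifluoromethyl member's equals the energy of an exchange on paper, in which the ethyl member's reaction runs forwards and the trifluoromethyl member's backwards. Putting the conductor-like model of acetonitrile in place of the gas phase shifts the trifluoromethyl member's reaction energy by +0.4 kcal/mol and the ethyl member's by +0.8 kcal/mol; the difference reads +2.2 kcal/mol in the gas phase and +2.6 kcal/mol in the conductor-like model of acetonitrile and so changes by 0.4 kcal/mol. The count for this class covers 108 pairs built from 88 reactions: a pair's difference changes by a median of 0.2 kcal/mol, against 0.4 kcal/mol for a reaction energy alone, both as sizes; in eight pairs out of ten the change is 0.6 kcal/mol or less; of 81 pairs with a lower member in the gas phase, that member is still the lower in the conductor-like model of acetonitrile in 73, the other one in none, and the call is too close in 8; this pair is part of that count. If the pair is a new one of this class, the difference in the conductor-like model of acetonitrile can be put equal to the one in the gas phase, a rule that is off by 0.6 kcal/mol or less eight times out of ten; the lower member stays the lower in 73 of 81 pairs that can be ranked; one reaction energy alone shifts by 0.4 kcal/mol in the median, at least double the 0.2 kcal/mol of a difference; what is measured is the change of medium, not the error of the continuum model. The rule, applied to this pair, misses by 0.4 kcal/mol, within the 0.6 kcal/mol allowed; the ranking is the same both times: the trifluoromethyl member lies lower in the gas phase and in the conductor-like model of acetonitrile.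

How often such an estimate holds was counted on some computed cases of the class; for further cases it may hold less often.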